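The frontier orbital energies of the two reacting molecules are the place to start, and each molecule needs a name for that: partner A is `[O-:3]/[C:1](=C/Cl)[NH+:7]1CCC1`, which bears C1, H7, O3 and N7, and partner B is `[OH2:8]`, which bears H8 and O8. For this pair, the calculation places the HOMO of partner A at -5.4 eV at B3LYP-D3(BJ)/ma-def2-SVP (with p functions on hydrogen), with the HOMO of partner B at -8.8 eV at B3LYP-D3(BJ)/ma-def2-SVP (with p functions on hydrogen) on the other side. Which pairing of an occupied orbital with an empty one has the narrower gap? The gap from the HOMO of partner A to the LUMO of partner B at B3LYP-D3(BJ)/ma-def2-SVP (with p functions on hydrogen), 6.7 eV, is smaller than the gap from the HOMO of partner B to the LUMO of partner A at B3LYP-D3(BJ)/ma-def2-SVP (with p functions on hydrogen), 8.9 eV. That comparison sets the orbitals of the two partners side by side and leaves the path of the step open.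

The step itself is drawn as `Cl/C=[C:1](\[NH+:7]1CCC1)[O-:3].[OH2:8]>>Cl/C=[C:1](\[N:7]1CCC1)[OH:3].[OH2:8]`. As drawn, from left to right, this step is a proton transfer step of an addition of a nitrogen nucleophile to a heterocumulene (the proton moves in the zwitterion over one relay molecule). Reading the drawing, two bonds form, H7-O8 and O3-H8, and two break, H7-N7 and O8-H8. H7 passes from N7 to O8, and H8 passes from O8 to O3, so O8 gives up one hydrogen and takes up another. As drawn, N7 carries the positive charge and O3 the negative one, and both stand on C1, whose double bond runs to the carbon bearing the chlorine. The nitrogen ring of partner A has four members. How long are the four bonds at the transition state? How far has each of them come, and what does reaching that point cost?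

The optimised structure has lengths of 1.36 Å for H7-O8 and 1.10 Å for O3-H8 and 1.17 Å for H7-N7 and 1.36 Å for O8-H8 at the transition state. Progress needs a measure: the bond orders are of Wiberg's kind, in the IAO basis, at B3LYP-D3(BJ)/ma-def2-SVP (with p functions on hydrogen). Around H8, O3-H8 stands at 67% of its change in bond order at the transition state, and O8-H8 stands at 64% of its change in bond order. Around H7, H7-O8 stands at 37% of its change in bond order, and H7-N7 stands at 35% of its change in bond order. Comparing the two hydrogens, O3-H8 is further along than H7-O8 at the transition state, and O8-H8 is further along than H7-N7 at the transition state. Do the two bonds at H7 keep pace with each other? Along the path H7-O8 and H7-N7 change together. Drawn single at both ends, O3-C1 has a bond order of 1.17 for O3-C1 at the transition state. Where does all this leave the saddle point between reactant and product? The four forming and breaking bonds have made 51% of their change in bond order on average, and the transition state is central. The path has a single stage.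

Energies come next. What follows is free energy (harmonic, 1 M) at ωB97M-V/def2-TZVP on geometries from B3LYP-D3(BJ)/ma-def2-SVP (with p functions on hydrogen) in a conductor-like polarizable continuum model of water, with each barrier counted from the complex of the two partners, wherever nothing else is named; the geometries were optimised in that medium too. What does each partner pay to take up its transition-state shape? The electronic distortion energy of partner A at B3LYP-D3(BJ)/ma-def2-SVP (with p functions on hydrogen) in a conductor-like polarizable continuum model of water, 15.0 kcal/mol, is smaller than that of partner B, 42.7 kcal/mol. How do these costs stand against the interaction of the partners? The 15.0 kcal/mol of electronic energy to distort partner A, the 42.7 kcal/mol of electronic energy to distort partner B and the electronic interaction energy of -52.2 kcal/mol between them add up to the barrier of 5.5 kcal/mol in electronic energy above the separated molecules at B3LYP-D3(BJ)/ma-def2-SVP (with p functions on hydrogen) in a conductor-like polarizable continuum model of water. How high is the climb in free energy? The calculation finds a 7.6 kcal/mol barrier at ωB97M-V/def2-TZVP//B3LYP-D3(BJ)/ma-def2-SVP (with p functions on hydrogen) in a conductor-like polarizable continuum model of water, in free energy (harmonic, 1 M), above the complex of the two partners. Where does the step end? It closes with a -2.0 kcal/mol reaction energy at ωB97M-V/def2-TZVP//B3LYP-D3(BJ)/ma-def2-SVP (with p functions on hydrogen) in a conductor-like polarizable continuum model of water, in free energy (harmonic, 1 M), between the minima at the two ends of the path.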